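`COC(=O)[C:4]#[N+:1][S-:7].c1cc([C:8]2=[CH:3]CCC2)co1`

The bonds to be made are C4-C3 and S7-C8, in the reaction `COC(=O)[C:4]#[N+:1][S-:7].c1cc([C:8]2=[CH:3]CCC2)co1>>COC(=O)[C:4]1=[N:1][S:7][C@@:8]2(c3ccoc3)CCC[C@@H:3]12`. As drawn, from left to right, this step is a 1,3-dipolar cycloaddition of a nitrile sulfide to an alkene. On the left stands the nitrile sulfide `COC(=O)[C:4]#[N+:1][S-:7]`, in which S7 is bonded to N1 and N1 is triply bonded to C4. S7 carries the formal negative charge and N1 the formal positive charge. C4 has one further substituent, a methyl ester group attached through its carbonyl carbon. The partner is `[CH:3]1=[C:8](c2ccoc2)CCC1`, a cyclopentene whose ring double bond joins C8 and C3. C3 bears one hydrogen and a ring methylene group. C8 bears a ring methylene group and a furan ring, attached through the furan's beta carbon. The product `COC(=O)[C:4]1=[N:1][S:7][C@@:8]2(c3ccoc3)CCC[C@@H:3]12` is a neutral bicyclic molecule: C4, N1, S7, C8 and C3 make up a new five-membered ring, and this ring shares the C3-C8 bond with the carbocycle. The new bond C4-C3 links the ester-bearing carbon to the ring carbon that has the hydrogen. The new bond S7-C8 links sulfur to the furan-bearing carbon. C3-C8 drops to a single bond. C4-N1 is drawn as a triple bond on the left and as a double bond on the right. N1 and S7 carry no formal charge in the product. No connection between two atoms is lost. C8 and C3 are both stereocentres in the product, each drawn with a defined configuration. By reaction energy is meant the difference between the separate, relaxed molecules of the two sides; the geometries come from B3LYP-D3(BJ)/def2-SVP and stay the same at both levels; the comparison is of electronic energies in the gas phase. The reaction energy of this step is -47.7 kcal/mol at B3LYP-D3(BJ)/def2-SVP, -57.1 kcal/mol at ωB97M-V/def2-TZVP: a shift of -9.4 kcal/mol. In this class, with 792 steps counted, shifts run from -9.4 kcal/mol to -6.3 kcal/mol in eight cases of ten, with a median of -7.6 kcal/mol; this step is among those counted and lies at the lower end of that span. For a further step in this class, take 7.6 kcal/mol off its reaction energy at B3LYP-D3(BJ)/def2-SVP to estimate the one at ωB97M-V/def2-TZVP, allowing 1.8 kcal/mol (how far the span above reaches from its median); that margin is on the change of level alone. Applied to this step, the rule turns -47.7 kcal/mol into -55.3 kcal/mol (less 7.6 kcal/mol), against -57.1 kcal/mol at ωB97M-V/def2-TZVP, 1.8 kcal/mol away, inside the margin.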